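I start with the groups on the reacting atoms in `O=[C:3]=[CH:5]Cl.CO[C:1](C)=[C:8]=O>>CO[C@@:1]1(C)[C:3](=O)[C@H:5](Cl)[C:8]1=O`.

The step drawn here, read from left to right, is a [2+2] cycloaddition of two ketenes to a cyclobutane-1,3-dione.

On the left stand two ketenes. In `O=[C:3]=[CH:5]Cl`, the end carbon C5 carries a chlorine and a hydrogen, and its neighbour C3 is the central ketene carbon, double-bonded to C5 and to oxygen. In `CO[C:1](C)=[C:8]=O`, the end carbon C1 carries a methoxy group, bonded through its oxygen, and a methyl group, and its neighbour C8 is the central ketene carbon, double-bonded to C1 and to oxygen. C3 and C8 carry nothing beyond their oxygen and their carbon neighbour. C5 is the one reacting carbon with a hydrogen on it, and the one with a halogen. The right side is a single molecule, `CO[C@:1]1(C)[C:8](=O)[C@@H:5](Cl)[C:3]1=O`, a ring of four carbons. C5-C8 forms, joining the chlorine-bearing carbon of one ketene to the central carbon of the other. C3-C1 forms too, joining the central carbon of the chlorine-bearing ketene to the carbon with the methoxy and methyl groups. C5-C3 drops to a single bond. C1-C8 drops to a single bond. The drawing fixes the configuration at C1 and at C5.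

The energies are electronic, in the gas phase; a reaction energy is the difference between the separate, relaxed molecules of the two sides; both levels are run on one set of geometries, from B3LYP-D3(BJ)/def2-SVP. At B3LYP-D3(BJ)/def2-SVP this step's reaction energy is -39.0 kcal/mol; at B3LYP-D3(BJ)/def2-TZVP it is -32.8 kcal/mol; that is a shift of +6.2 kcal/mol. Among the 52 steps counted for this class, the same change of level shifts the reaction energy by +6.9 kcal/mol in the median, by +6.0 kcal/mol to +8.0 kcal/mol in eight of ten; among those counted, this step lies inside that span. Given a further step of the class, the reaction energy at B3LYP-D3(BJ)/def2-TZVP is estimated as the one at B3LYP-D3(BJ)/def2-SVP plus 6.9 kcal/mol, usually to within 1.1 kcal/mol (how far the span above reaches from its median); it is the shift's spread that the margin measures: how near either level comes to the true value is another matter. Worked on this step, -39.0 kcal/mol plus 6.9 kcal/mol makes -32.1 kcal/mol; the calculation at B3LYP-D3(BJ)/def2-TZVP has -32.8 kcal/mol, 0.7 kcal/mol away, inside the margin.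

How often such an estimate holds was counted on some computed cases of the class; for further cases it may hold less often.

This step's reaction energy is better taken from ωB97M-V/def2-TZVP, which on the same geometries gives -39.6 kcal/mol.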